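Notes to self on calibration, one cycloaddition. What the forecaster could see: the two drawn reactants, the product, the list of bonds that change, the method and the quantities asked for. What it could not see: any number from the calculation.

The structures, then. Partner A is `[CH2:8]=[N+:7]([O-:3])c1ccccc1`, which bears O3, N7 and C8, and partner B is `[CH2:5]=[CH:2]CC#N`, which bears C2 and C5. The whole reaction with its labels is `c1ccc([N+:7](=[CH2:8])[O-:3])cc1.N#CC[CH:2]=[CH2:5]>>N#CC[C@H:2]1[O:3][N:7](c2ccccc2)[CH2:8][CH2:5]1`. In partner A, N7 carries the phenyl ring, the formal positive charge, and a drawn double bond to the methylene carbon C8, while O3 carries the formal negative charge. In partner B, C5 is the terminal methylene of the alkene and C2 is the inner carbon, which bears the methylene group that leads on to the cyano group. C8-C5 forms and O3-C2 forms. C8-N7 drops to a single bond, and C5-C2 drops to a single bond. The product `N#CC[C@@H]1CCN(c2ccccc2)O1` has a saturated ring of five atoms, with the cyanomethyl group on the carbon next to oxygen.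

Now the forecast. The forecaster reasoned that the cyano group stands one carbon away from the alkene and could not conjugate with it, so that the alkene should behave nearly like a plain terminal one. It thought the dipole would be ordinary as well, with the phenyl on nitrogen and an unsubstituted carbon end. The forecaster concluded that both bonds should close in a single event without a charged intermediate. For the lengths, the forecaster expected the bond to the open terminal carbon to be the shorter of the two. The bond from oxygen to the substituted carbon should be the longer one, in the forecaster's view, because of the substituent on that carbon and the polarisation of the alkene. For the barrier, the forecaster argued that starting from a weakly bound complex would already pay part of the cost of bringing two molecules together, but that the harmonic treatment would still charge for the tightening on the way up. For the position, the forecaster judged that forming bonds of the lengths it pictured and an alkene still mostly intact should mean a central transition state.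

On to what the calculation has. The path runs in one stage, and the reacting atoms make a ring of five atoms at the saddle point, in the exo arrangement. The optimised saddle point shows a C8-C5 distance of 2.17 Å at the transition state. The carbon-carbon contact: the forecast of 2.15 Å for C8-C5 came out 0.02 Å too short, which counts as a hit. The other new contact comes out as an O3-C2 distance of 2.19 Å. The forecast of 2.30 Å for O3-C2 came out 0.11 Å too long, which counts as a hit. For reference, the finished ring has a C8-C5 distance of 1.54 Å at the product end of the path and an O3-C2 distance of 1.45 Å.

Next question: how much does the climb cost? A convention is needed here: energies are given in free energy (harmonic, 1 M) at B3LYP-D3(BJ)/def2-TZVP//B3LYP-D3(BJ)/def2-SVP in the gas phase, unless something else is named, and a barrier is counted from the complex of the two partners. Counted that way, the calculation finds a 15.6 kcal/mol barrier in free energy (harmonic, 1 M) above the complex of the two partners at B3LYP-D3(BJ)/def2-TZVP//B3LYP-D3(BJ)/def2-SVP in the gas phase. As for the height, the blind forecast of 21.0 kcal/mol for the barrier in free energy (harmonic, 1 M) above the complex of the two partners at B3LYP-D3(BJ)/def2-TZVP//B3LYP-D3(BJ)/def2-SVP in the gas phase came out 5.4 kcal/mol too high. The step ends with a reaction energy in free energy (harmonic, 1 M) between the minima at the two ends of the path at B3LYP-D3(BJ)/def2-TZVP//B3LYP-D3(BJ)/def2-SVP in the gas phase that comes to -17.0 kcal/mol.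

Last question: where along the way does the saddle point sit? A note on definitions: the bond orders are of Wiberg's kind, in the IAO basis and the charges are IAO charges, at B3LYP-D3(BJ)/def2-SVP. Computed for the two new bonds are C8-C5 with a bond order of 0.39 at the transition state and O3-C2 with a bond order of 0.29. Beside them stand C8-N7 with a bond order of 1.35 and C5-C2 with a bond order of 1.56. In terms of progress, on average the two forming bonds stand at 35% of their change in bond order. On position, the blind forecast that the transition state would be central does not hold: this is an early transition state.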